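How high is the barrier for each of these molecules? I start from the drawings. Here is compound P: `c1cccc(Oc2ccc(cc2)[C@@H]2c3[c:3]([n:4](-[c:2]4[cH:6]ccc[c:1]4C)[n:7]c3)[NH:5]C([C@@H](S2)C)=O)c1`. And here is compound Q: `N([C@@H](c1noc(c1)C)C)C(=O)c1[nH][cH:11][c:15](-[c:12]2[n:16][nH]c3cc(C(F)(F)F)c[cH:10][c:9]32)[c:13]1C`. The energies and coordinates were obtained with OrbMol v2, a neural network potential. I read the structures before I touch any energy. The step, each time, is a rotation about the bond linking two aromatic rings, by way of the flat form. I find the axis first. In compound P it is N4-C2, a pyrazole nitrogen bonded to a benzene carbon. In compound Q it is C12-C15, a pyrazole carbon bonded to a pyrrole carbon. That gives me the first likeness: a pyrazole ring sits on one side of each axis. The differences are just as plain. One axis starts at nitrogen, the other has carbon at both ends. The partner ring is a benzene in compound P and a pyrrole in compound Q. The phenoxyphenyl group of compound P and the isoxazole amide of compound Q sit away from the axis, and I leave them aside. Each axis has four neighbours, and I want them named before I follow any turn. Next to the axis of compound P, C1 bears a methyl group, C6 bears a hydrogen, C3 belongs to a fused ring and N7 is bare. That fused ring is a lactam holding a sulfur atom, and its amide nitrogen sits on C3. I keep H5 on that nitrogen in view. Of the four atoms beside the axis of compound Q, N16 is bare, C9 belongs to a fused ring, C11 bears a hydrogen and C13 bears a methyl group. That fused ring is the benzene ring of an indazole, and H10 sits on the carbon next to C9. The neighbours pair off one for one: C3 with C9, N7 with N16, C1 with C13, C6 with C11.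

I start with the first drawing. At the top of the barrier C3 of compound P faces C6 and N7 faces C1. The angle between the two ring planes of compound P moves from about 60° through 4° at the top of the barrier to about 60°. Where C3 of compound P passes C6, the nearest approach is H5···H6 at 2.07 Å. Gas-phase electronic energy is meant, counted from the first minimum. I find a climb of 7.9 kcal/mol to the saddle point for compound P. One starting conformer of each molecule was followed. The end minus the start of compound P comes to 0.2 kcal/mol, and the two count as level.

Now the second drawing. In the flat form of compound Q C9 lines up with C11, and N16 with C13. The twist of one ring against the other of compound Q is about 35° in the starting form, 0° at the top of the barrier and about 35° in the final form. Where C9 of compound Q passes C11, H10···H11 closes to 2.00 Å at the top of the barrier. I read a saddle point 1.6 kcal/mol above the start for compound Q. The end minus the start of compound Q is 0.0 kcal/mol, too little to call one the lower. Each molecule has one computed transition state here, and more may exist. I also keep the origin of my energies in view. The potential imitates ωB97M-V/def2-TZVPD. Now I set the barriers side by side. Compound P has the higher barrier, 6.3 kcal/mol above that of compound Q. I go back to the drawings: the axis atoms, the partner rings and the fused rings all change from one to the other. These are different molecules, so a gap in barrier need not come from the axis alone.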